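`C[Si](C)(C)C[C:8]1=[C:2](Cl)[C:9](=[O:4])[C:3](=[O:7])[N:1]1C`

Let us begin with the ring on the board, five atoms around: N1, C3, C9, C2 and C8. N1 carries a methyl group, C3 carries the carbonyl oxygen O7, and C9 carries the carbonyl oxygen O4. C2 bears the chlorine, and C8 bears the trimethylsilylmethyl group. We write the step out as drawn: `C[Si](C)(C)C[C:8]1=[C:2](Cl)[C:9](=[O:4])[C:3](=[O:7])[N:1]1C>>C[Si](C)(C)C/[C:8](=[N:1]\C)[C:2](Cl)=[C:9]=[O:4].[C-:3]#[O+:7]`.

As drawn, from left to right, this step is a loss of carbon monoxide from a pyrrole-2,3-dione to an imidoylketene.

Reading the drawing, we see N1-C3 and C3-C9 break, and C3 leaves with O7 as carbon monoxide. In the open chain, N1-C8 rises to a double bond, C9-C2 rises to a double bond, and C2-C8 drops to a single bond; in the carbon monoxide, C3-O7 rises to a triple bond.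

What height should we pencil in? From the structures one would expect a demanding step, since the transition state should have to break two bonds in one motion. The forecaster expected help from the nitrogen lone pair, which should push electron density toward C3 as that ring bond lengthens. For the overall energy, the forecaster thought a ketene and an imine less stable than a cyclic amide and ketone. It expected the opening of the small ring to repay part of that cost, and it expected a penalty to remain.

Before any energy goes on the board, we fix our terms: energies are given in electronic energy at ωB97M-V/def2-TZVP//B3LYP-D3(BJ)/def2-SVP in the gas phase, unless something else is named, and a barrier is counted from the reactant at its lowest located minimum. We start from the bare electronic energy, where the calculation gives a barrier in electronic energy above the reactant at its lowest located minimum at ωB97M-V/def2-TZVP//B3LYP-D3(BJ)/def2-SVP in the gas phase that comes to 49.4 kcal/mol. The blind forecast of 37.0 kcal/mol for the barrier in electronic energy above the reactant at its lowest located minimum at ωB97M-V/def2-TZVP//B3LYP-D3(BJ)/def2-SVP in the gas phase was 12.4 kcal/mol too low.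

Zero-point energy comes next, and with it we write down a barrier in electronic energy with zero-point energy above the reactant at its lowest located minimum at ωB97M-V/def2-TZVP//B3LYP-D3(BJ)/def2-SVP in the gas phase that comes to 45.8 kcal/mol. The enthalpy of activation is the enthalpy difference between the transition state and the reactant: electronic energy plus zero-point energy, thermal energy and the pressure-volume term. On that footing we have a barrier in enthalpy above the reactant at its lowest located minimum at ωB97M-V/def2-TZVP//B3LYP-D3(BJ)/def2-SVP in the gas phase that comes to 46.6 kcal/mol. Free energy with harmonic modes gives a barrier in free energy (harmonic, 1 atm) above the reactant at its lowest located minimum at ωB97M-V/def2-TZVP//B3LYP-D3(BJ)/def2-SVP in the gas phase that comes to 44.2 kcal/mol. Treating the low modes by Grimme's recipe, we get a barrier in free energy (low modes after Grimme, 1 atm) above the reactant at its lowest located minimum at ωB97M-V/def2-TZVP//B3LYP-D3(BJ)/def2-SVP in the gas phase that comes to 44.8 kcal/mol. Then we turn to the standard state, and the harmonic treatment offers a barrier in free energy (harmonic, 1 M) above the reactant at its lowest located minimum at ωB97M-V/def2-TZVP//B3LYP-D3(BJ)/def2-SVP in the gas phase that comes to 44.2 kcal/mol. Its partner with the Grimme treatment is a barrier in free energy (low modes after Grimme, 1 M) above the reactant at its lowest located minimum at ωB97M-V/def2-TZVP//B3LYP-D3(BJ)/def2-SVP in the gas phase that comes to 44.8 kcal/mol.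

Where does the count start? There is a second starting point to put beside the lowest minimum. Counting from the end of the path, we find a barrier in electronic energy above the minimum at the reactant end of the path at ωB97M-V/def2-TZVP//B3LYP-D3(BJ)/def2-SVP in the gas phase that comes to 48.7 kcal/mol.

Now we follow the step to where it leads. We record a reaction energy in electronic energy between the minima at the two ends of the path at ωB97M-V/def2-TZVP//B3LYP-D3(BJ)/def2-SVP in the gas phase that comes to 35.7 kcal/mol. We also note a reaction energy in electronic energy between the minima at the two ends of the path at B3LYP-D3(BJ)/def2-SVP in the gas phase that comes to 43.7 kcal/mol. Finally we have a reaction energy in electronic energy between the separate, relaxed molecules of the two sides at ωB97M-V/def2-TZVP//B3LYP-D3(BJ)/def2-SVP in the gas phase that comes to 38.7 kcal/mol. The blind forecast of 10.0 kcal/mol for the reaction energy in electronic energy between the separate, relaxed molecules of the two sides at ωB97M-V/def2-TZVP//B3LYP-D3(BJ)/def2-SVP in the gas phase was 28.7 kcal/mol too low.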